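How far along its path does the saddle point of this step lie, how does that go with the reaction energy, and does this step go with its class?

At the reactant end of the path, before any bond has started to change, the molecule is a seven-membered ring of six carbon atoms and one sulfur atom. The reaction as drawn is `O=[S:8]1(=O)[CH2:7][CH:10]=[CH:5][CH:6]=[C:1](c2cccnc2)[CH2:2]1>>O=[S:8]=O.c1cncc([C:1](/[CH:6]=[CH:5]\[CH:10]=[CH2:7])=[CH2:2])c1`. On the left stands `O=S1(=O)CC=CC=C(c2cccnc2)C1`; on the right stand `O=S=O`, which is sulfur dioxide, and the open chain `C=C/C=C\C(=C)c1cccnc1`. As drawn, from left to right, this step is a cheletropic loss of sulfur dioxide from a 2,7-dihydrothiepine 1,1-dioxide to a hexa-1,3,5-triene whose middle double bond is cis along the chain.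

Walk around the ring of the reactant. S8 carries two oxygen atoms and is bonded to two ring carbons, C7 and C2. From C7 the ring runs on through C10, C5 and C6 to C1, and C2 links C1 to S8. C7 and C2 are both methylene carbons. The ring holds two carbon-carbon double bonds, C10-C5 and C6-C1, and the single bond C5-C6 joins them.

The bonds C7-S8 and C2-S8 break in this step, and the sulfur atom leaves with its two oxygen atoms as sulfur dioxide. No pair of atoms becomes newly bonded. The six carbons that remain form a chain running from C7 to C2, and the drawn bonds of that chain change as follows. C7-C10 rises to a double bond. C10-C5 drops to a single bond. C5-C6 rises to a double bond, and it is the middle double bond of the chain. C6-C1 drops to a single bond. C1-C2 rises to a double bond. The chain thus carries three double bonds, and C7 and C2 are its two methylene ends.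

The carbon skeleton bears one substituent, a six-membered pyridine ring on C1. That ring is attached through a carbon with one ring carbon between it and the ring nitrogen. C1 carries no hydrogen, and it stands directly next to C2. The other carbon bonded to S8, C7, has C10 as its neighbour, and C10 carries one hydrogen and no group. C5 and C6 also carry one hydrogen each.

Energies are electronic, at B3LYP-D3(BJ)/def2-SVP in the gas phase, counted from the minimum at the reactant end of the path; how far a bond has come means the share made of its change in Wiberg bond order between the path's two ends. This step's barrier is 21.2 kcal/mol and its reaction energy +10.5 kcal/mol. At the saddle point C7-S8 measures 2.57 Å (bond order 0.17) and C2-S8 measures 2.20 Å (bond order 0.38). At the saddle point the two breaking bonds have come 65% of their way on the mean; its class, 106 steps computed alike, has a median of 64%, with eight of ten from 59% to 67%: this step lies inside that span. Halved at the median of their reaction energies, +12.3 kcal/mol, these steps show a median of 63% at the saddle points of the less uphill half and of 65% in the other half: 2 points apart, the less uphill half the less far along, but step by step the tie is weak (a correlation of +0.47 between reaction energy and progress; under +0.50): in this class the two halves do not part clearly; this step is of the less uphill half. Three classes computed alike, in the order of their median reaction energies, each with that median and with the median of how far the bonds have come at its saddle points: a 1,3-dipolar cycloaddition of a nitrile imine to a carbonyl group, 66 steps: -43.4 kcal/mol, 26%; a 6 pi electrocyclic ring closure, 176 steps: -22.7 kcal/mol, 40%; this step's class, 106 steps: +12.3 kcal/mol, 64%. Eight of ten or more of the steps of this step's class keep within 5 points of its median; allow for as much on a next step of the class. On the same geometries the more reliable ωB97M-V/def2-TZVP gives this step a barrier of 38.2 kcal/mol and a reaction energy of +21.5 kcal/mol. At ωB97M-V/def2-TZVP the median reaction energy for this step's class would be about +22 kcal/mol in place of +12.3 kcal/mol.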